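`C[N-:4][N+:9]#[C:8]C1CCCC1.[CH2:6]=[O:2]`

The reactant end of the path holds two molecules with no bond between them. One is a chain that runs from a methyl group through N4 and N9 to C8, and C8 carries a cyclopentyl ring. N4 bears a formal negative charge, N9 bears a formal positive charge, and N9 is joined to C8 by a triple bond as drawn. The other molecule is a carbonyl compound with two hydrogens on C6, and C6 is doubly bonded to O2. The step as drawn is `C[N-:4][N+:9]#[C:8]C1CCCC1.[CH2:6]=[O:2]>>C[N:4]1[N:9]=[C:8](C2CCCC2)[O:2][CH2:6]1`.

As drawn, from left to right, this step is a 1,3-dipolar cycloaddition of a nitrile imine to a carbonyl group.

Two bonds form, C8-O2 and N4-C6. O2-C6 drops to a single bond. C8-N9 stands as a triple bond on the left of the drawing and as a double bond on the right, and N4-N9 is drawn single on both sides. The ring of the drawn product has five atoms: N4, N9, C8, O2 and C6. The cyclopentyl ring stays on C8, the methyl group stays on N4, and the product as drawn carries no formal charge.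

Energies and bond orders enter from here on. Here the level is B3LYP-D3(BJ)/def2-SVP in the gas phase, energies are told in electronic energy and a barrier is measured from the complex of the two partners, save where something else is named. Bond orders are Wiberg bond orders in the IAO basis.

How far apart do C8 and O2 stand, and N4 and C6, at a point on the climb towards the transition state? 26% into the stretch of the path in which the bonds change, the electronic energy at B3LYP-D3(BJ)/def2-SVP in the gas phase stands at 4.0 kcal/mol above the complex of the two partners; C8-O2 is 2.45 Å long (bond order 0.09), N4-C6 is 2.25 Å long (0.23).

Where along the stretch does the transition state lie? The transition state comes at 42% of the stretch of the path in which the bonds change. The reacting atoms N4, N9, C8, O2 and C6 form a ring of five atoms there.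

How high is that transition state? The calculation gives a barrier that comes to 5.0 kcal/mol above the complex of the two partners, in electronic energy at B3LYP-D3(BJ)/def2-SVP in the gas phase. Beside it stands a barrier that comes to 4.6 kcal/mol above the complex of the two partners, in electronic energy at ωB97M-V/def2-TZVP//B3LYP-D3(BJ)/def2-SVP in the gas phase.

How far have the two forming bonds come at that saddle point? The two forming bonds have made 24% of their change in bond order at the transition state, on average: by that measure (under 40% early, over 60% late) it is early; where it lies on the way, in per cent of the stretch, is another measure. The path has a single stage.

What do C8-O2 and N4-C6 measure on the descent from the transition state? 98% into the stretch of the path in which the bonds change, the electronic energy at B3LYP-D3(BJ)/def2-SVP in the gas phase stands at 38.3 kcal/mol below the complex of the two partners; C8-O2 is 1.50 Å long (bond order 0.93), N4-C6 is 1.50 Å long (0.95). The point at 98% of that stretch is not the path's end: its energy stands 11.4 kcal/mol above the minimum at the product end of the path. In the calculation, the step carries a -49.7 kcal/mol reaction energy between the minima at the two ends of the path, in electronic energy at B3LYP-D3(BJ)/def2-SVP in the gas phase.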